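Start with what surrounds the reacting atoms in `C=[C:7](C)[C:1](=[O:3])/[C:4](C)=N\O>>[O+:3]#[C-:1].C=[C:7](C)/[C:4](C)=N\O`: the carbonyl carbon C1, double-bonded to O3, stands between two carbons, C7 and C4. C7 bears a methyl group and a terminal methylene through its double bond, and C4 bears a methyl group and the oxime nitrogen through its own double bond, with the hydroxyl group on that nitrogen. What changes in this step is this: a carbon-carbon bond forms, two carbon-carbon bonds break and a carbon-oxygen double bond becomes a triple bond; the class of this step holds steps that start from one molecule, taken from two public data sets and computed anew, that share one pattern of such changes with it. The class takes in which changing bonds share an atom and leaves out all else in a structure; in size the members go up to 10 non-hydrogen atoms. The reactant `C=[C:7](C)[C:1](=[O:3])/[C:4](C)=N\O` is one open-chain molecule, a ketone flanked by an alkene carbon and an oxime carbon. C1 has three neighbours, O3, C4 and C7, and O3 is the one that stays on it. The C1-C4 bond breaks and the C1-C7 bond breaks, and C1 leaves with O3 as carbon monoxide, `[C-:1]#[O+:3]`. That molecule is drawn with a triple bond between C1 and O3, a negative formal charge on C1 and a positive one on O3. At the saddle point, C1, C4 and C7 form a three-membered ring, with O3 outside it. The new bond in `C=[C:7](C)/[C:4](C)=N\O` is C4-C7: C4 now bears the alkene carbon C7 where it bore C1. The geometries come from B3LYP-D3(BJ)/def2-SVP; the barriers, electronic energies in the gas phase, count from the minimum at the reactant end of the path. This step's barrier is 80.5 kcal/mol at B3LYP-D3(BJ)/def2-SVP and 79.7 kcal/mol at ωB97M-V/def2-TZVP: it moves by -0.8 kcal/mol. Eight of ten of the 37 steps of its class computed alike show a move between -2.5 kcal/mol and +5.0 kcal/mol, with a median of +1.0 kcal/mol: this step lies inside that span. The class moves by +1.0 kcal/mol in the median, by less than its allowance; on a single step the median may help or not; the barrier at ωB97M-V/def2-TZVP of a next step computed alike is estimated by its barrier at B3LYP-D3(BJ)/def2-SVP with the class's median added, give or take 4.0 kcal/mol: eight of ten or more of the counted steps lay inside. Left as it stands, this step's 80.5 kcal/mol at B3LYP-D3(BJ)/def2-SVP lies 0.8 kcal/mol from its barrier at ωB97M-V/def2-TZVP; with the median added the sum reads 81.5 kcal/mol and misses by 1.8 kcal/mol: within the allowance; on this step the median added makes the miss larger, not smaller. This step is itself among the 37 steps counted.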